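The bonds to be made and broken are read from the named atoms of `C[S@:7](=[O:4])[C:9]1([CH:3]2CCC2)CCC1>>C[S:7][OH:4].C1C[C:9](=[C:3]2CCC2)C1`. The step drawn here, read from left to right, is a sulfoxide syn elimination. The reactant `C[S@:7](=[O:4])[C:9]1([CH:3]2CCC2)CCC1` is a sulfoxide whose sulfur S7, a stereocentre as drawn, carries a methyl group, the oxygen O4 and the ring carbon C9. C9 belongs to a cyclobutane ring, and its remaining substituent is C3, a ring carbon of another cyclobutane. C3 bears a single hydrogen, H3, and two ring methylene groups; C9 bears no hydrogen. H3-C3 breaks and H3-O4 forms, as H3 passes from C3 to O4. C9-S7 breaks, S7-O4 drops to a single bond, and C3-C9 rises to a double bond. One product, `C[S:7][OH:4]`, is methanesulfenic acid, in which S7 is bonded to the methyl carbon and to O4, and O4 to H3. The other product, `C1CC(=C2CCC2)C1`, is an alkene of eight carbons, with a four-membered ring at each end of its double bond. Nothing was optimised in a solvent model: the gas-phase geometries are kept, and the energy in such a model is computed on them as they are; a barrier is counted from the reactant at its lowest located minimum; one level serves throughout, B3LYP-D3(BJ)/def2-SVP, and the energies are electronic. This step's barrier is 26.4 kcal/mol in the gas phase and 28.8 kcal/mol in a conductor-like polarizable continuum model of acetonitrile, and the shift is +2.4 kcal/mol. Among the steps counted for the class, 127 in all, this change of medium moves the barrier by +2.0 kcal/mol in the median; +0.8 kcal/mol to +3.0 kcal/mol covers eight of ten steps; this step, itself counted, lies within that span. Where a further step of this class comes in, add 2.0 kcal/mol to its barrier in the gas phase to estimate the one in the conductor-like model of acetonitrile; the margin on that is 1.2 kcal/mol, the farthest that the span runs from its median; the margin is as wide as the shift scatters in the class and says nothing of a model's accuracy; with 1.2 kcal/mol of margin on 2.0 kcal/mol, eight cases of ten share the sign of the shift, while its size runs from +0.8 kcal/mol to +3.0 kcal/mol: which way is settled, how far is not. On the present step 26.4 kcal/mol plus 2.0 kcal/mol comes out at 28.4 kcal/mol; the barrier computed in the conductor-like model of acetonitrile is 28.8 kcal/mol; the two lie 0.4 kcal/mol apart, inside the margin; with nothing added the gap would be 2.4 kcal/mol. With the geometries unchanged, a better level, ωB97M-V/def2-TZVP, gives this step a gas-phase barrier of 39.8 kcal/mol.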